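Question: for the step `C=C/[CH:4]=[C:3](/[C:1](=C)O)[NH2:7]>>C=C[CH:4]([C:1](=C)O)[C-:3]=[NH2+:7]`, how high is the barrier, and how far does the number differ from one level of theory to another?

The bonds come first. C1-C4 forms and C1-C3 breaks. In the reactant `C=C/[CH:4]=[C:3](/[C:1](=C)O)[NH2:7]`, C1 is the carbon that carries the hydroxyl group and a terminal methylene group, and it is attached to C3. C3 also holds the amino nitrogen N7 and is drawn with a double bond to C4, which in turn bears a vinyl group. In the product `C=C[CH:4]([C:1](=C)O)[C-:3]=[NH2+:7]`, C1 with both of its groups stands on C4. The step is thus the move of one carbon substituent from an atom to its neighbour. C3-C4 drops to a single bond, and C3-N7 rises to a double bond. As drawn, C3 ends with a negative formal charge and only two neighbours, and N7 ends with a positive one.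

At the saddle point, C1, C3 and C4 form a three-membered ring of reacting atoms. N7 lies outside that ring, and with it the C3-N7 bond.

Two things are open. What does it cost to reach this saddle point? And what does each level say when the structures are left untouched? The saddle point and the minima on both sides were optimised at B3LYP-D3(BJ)/def2-SVP, and every other level is a single point on those structures. One convention is needed for what comes next: energies are given in electronic energy at B3LYP-D3(BJ)/def2-SVP in the gas phase, unless something else is named, and a barrier is counted from the minimum at the reactant end of the path.

For the climb at the geometry's own level, the optimised structures yield a barrier in electronic energy above the minimum at the reactant end of the path at B3LYP-D3(BJ)/def2-SVP in the gas phase that comes to 72.1 kcal/mol. Between the two ends of the path the calculation finds a reaction energy in electronic energy between the minima at the two ends of the path at B3LYP-D3(BJ)/def2-SVP in the gas phase that comes to 47.1 kcal/mol.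

Next is the level with the same basis set. It gives a barrier in electronic energy above the minimum at the reactant end of the path at B3LYP/def2-SVP//B3LYP-D3(BJ)/def2-SVP in the gas phase that comes to 72.5 kcal/mol. Set against the geometry's own level, going from B3LYP-D3(BJ)/def2-SVP to B3LYP/def2-SVP//B3LYP-D3(BJ)/def2-SVP, in electronic energy in the gas phase, moves the barrier, counted from the minimum at the reactant end of the path, by 0.4 kcal/mol, which counts as about the same. For the product side this level has a reaction energy in electronic energy between the minima at the two ends of the path at B3LYP/def2-SVP//B3LYP-D3(BJ)/def2-SVP in the gas phase that comes to 47.7 kcal/mol.

Then come the two levels with the other basis set. One of them returns a barrier in electronic energy above the minimum at the reactant end of the path at M06-2X/def2-TZVP//B3LYP-D3(BJ)/def2-SVP in the gas phase that comes to 71.1 kcal/mol, and beside it stands a reaction energy in electronic energy between the minima at the two ends of the path at M06-2X/def2-TZVP//B3LYP-D3(BJ)/def2-SVP in the gas phase that comes to 43.9 kcal/mol. The remaining level yields a barrier in electronic energy above the minimum at the reactant end of the path at ωB97M-V/def2-TZVP//B3LYP-D3(BJ)/def2-SVP in the gas phase that comes to 71.2 kcal/mol. Its value for the product side is a reaction energy in electronic energy between the minima at the two ends of the path at ωB97M-V/def2-TZVP//B3LYP-D3(BJ)/def2-SVP in the gas phase that comes to 41.0 kcal/mol. As for its barrier against the starting level, going from B3LYP-D3(BJ)/def2-SVP to ωB97M-V/def2-TZVP//B3LYP-D3(BJ)/def2-SVP, in electronic energy in the gas phase, moves the barrier, counted from the minimum at the reactant end of the path, by 0.9 kcal/mol, which counts as about the same.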